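The bonds we have to make stand on the board in the drawing `[CH:3]#[N+:9][CH2-:8].C1CC1[N:6]=[CH2:7]>>C1CC1[N:6]1[CH2:8][N:9]=[CH:3][CH2:7]1`: C3-C7 and C8-N6. Two bonds form and none breaks. C7-N6, the double bond of the imine, drops to a single bond, and the C3-N9 triple bond drops to a double bond. On the left we have a chain of three atoms, C3, N9 and C8, with the formal plus charge on N9 and the formal minus charge on C8. Beside it stands the imine, with a cyclopropyl group on N6 and a methylene end at C7. On the right, C3, N9, C8, N6 and C7 make up a five-membered ring, and the cyclopropyl group stays on N6. As drawn, from left to right, this step is a 1,3-dipolar cycloaddition of a nitrile ylide to an imine.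

We take the saddle point and the minima on both sides as optimised at B3LYP-D3(BJ)/def2-SVP, and each other level we use is a single point on those geometries. Two questions stay open on the board. How high is the barrier for this pair of molecules, and how far does that number differ from level to level? The level is B3LYP-D3(BJ)/def2-SVP in the gas phase and the energies are given in electronic energy, unless something else is named; a barrier is counted from the separated molecules.

Our starting figure for the step is a 6.4 kcal/mol barrier in electronic energy above the separated molecules at B3LYP-D3(BJ)/def2-SVP in the gas phase. We keep the functional of the geometry and change the basis set, and the calculation now has a 7.9 kcal/mol barrier in electronic energy above the separated molecules at B3LYP-D3(BJ)/def2-TZVP//B3LYP-D3(BJ)/def2-SVP in the gas phase. Then we change the functional and go back to the first basis set, which leaves us with an 8.0 kcal/mol barrier in electronic energy above the separated molecules at ωB97X-D/def2-SVP//B3LYP-D3(BJ)/def2-SVP in the gas phase. With both changes made at once, we write down a 9.5 kcal/mol barrier in electronic energy above the separated molecules at ωB97X-D/def2-TZVP//B3LYP-D3(BJ)/def2-SVP in the gas phase.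

What reaction energy belongs to each of these levels? We take them in the same order. For the geometry's own level we have a reaction energy of -61.7 kcal/mol in electronic energy between the separate, relaxed molecules of the two sides at B3LYP-D3(BJ)/def2-SVP in the gas phase. The change of basis set brings us to a reaction energy of -56.9 kcal/mol in electronic energy between the separate, relaxed molecules of the two sides at B3LYP-D3(BJ)/def2-TZVP//B3LYP-D3(BJ)/def2-SVP in the gas phase. The change of functional brings us to a reaction energy of -71.0 kcal/mol in electronic energy between the separate, relaxed molecules of the two sides at ωB97X-D/def2-SVP//B3LYP-D3(BJ)/def2-SVP in the gas phase. Both changes at once leave us with a reaction energy of -66.3 kcal/mol in electronic energy between the separate, relaxed molecules of the two sides at ωB97X-D/def2-TZVP//B3LYP-D3(BJ)/def2-SVP in the gas phase.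

Now we set each barrier against the geometry's own level, keeping the same order. We begin with the change of basis set. Set against B3LYP-D3(BJ)/def2-SVP, B3LYP-D3(BJ)/def2-TZVP//B3LYP-D3(BJ)/def2-SVP raises the barrier, counted from the separated molecules, by 1.5 kcal/mol, both in electronic energy in the gas phase. Next on the board is the change of functional. Set against B3LYP-D3(BJ)/def2-SVP, ωB97X-D/def2-SVP//B3LYP-D3(BJ)/def2-SVP raises the barrier, counted from the separated molecules, by 1.6 kcal/mol, both in electronic energy in the gas phase. Last come both changes at once. Set against B3LYP-D3(BJ)/def2-SVP, ωB97X-D/def2-TZVP//B3LYP-D3(BJ)/def2-SVP raises the barrier, counted from the separated molecules, by 3.1 kcal/mol, both in electronic energy in the gas phase.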